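What can I read from this step, and what margin do I keep on a further step of its kind?

Start with what sits at the reacting atoms in the drawing: `C[C:3](/[CH:7]=[C:1](/c1ccoc1)[CH:6]=[CH2:5])=[C:4]=O>>C[C:3]1=[CH:7][C:1](c2ccoc2)=[CH:6][CH2:5][C:4]1=O`. As drawn, from left to right, this step is a six-electron ring closure of a dienylketene to a cyclohexa-2,4-dienone.

At one end of the open chain of the left-hand molecule, `[CH2:5]=[CH:6]/[C:1](=[CH:7]\[C:3](C)=[C:4]=O)c1ccoc1`, stands the ketene carbon C4, doubly bonded to its oxygen and to C3, and C3 bears a methyl group. At the other end stands C5, a terminal methylene doubly bonded to C6, which carries one hydrogen. Between C3 and C6 lie C7, with one hydrogen, and C1, which bears a furan ring joined through a carbon not adjacent to its oxygen.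

The right-hand molecule, `C[C:3]1=[CH:7][C:1](c2ccoc2)=[CH:6][CH2:5][C:4]1=O`, is a six-membered carbon ring with a ketone. In it C4 is the ketone carbon, flanked by C3 and C5, and C5 is a ring methylene joined to C6. The one new bond is C4-C5, which closes the ring, and no bond between two atoms is gone. C3-C7 rises to a double bond, and C1-C6 rises to a double bond. C4-C3 drops to a single bond, C7-C1 drops to a single bond, and C6-C5 drops to a single bond.

By reaction energy is meant the difference between the minima at the two ends of the path; the geometries come from B3LYP-D3(BJ)/def2-SVP and stay the same at both levels; the energies are electronic, in the gas phase. From M06-2X/def2-TZVP to ωB97M-V/def2-TZVP this step's reaction energy goes from -31.0 kcal/mol to -33.1 kcal/mol: the reaction energy shifts by -2.1 kcal/mol. For this class (67 counted steps), the median shift is -2.0 kcal/mol, with eight of ten between -2.4 kcal/mol and -1.8 kcal/mol; this step is among those counted and lies inside that span. For a further step of this class, take 2.0 kcal/mol off the value at M06-2X/def2-TZVP, and the result estimates its reaction energy at ωB97M-V/def2-TZVP; the margin is 0.4 kcal/mol, that span's farthest reach from its median; the margin is on the shift between the two levels alone, not on how accurate either level is. Applied to this step, the rule turns -31.0 kcal/mol into -33.0 kcal/mol (less 2.0 kcal/mol), against -33.1 kcal/mol at ωB97M-V/def2-TZVP, 0.1 kcal/mol away, inside the margin.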